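Start at the reactant end of the path, before any bond has started to change. As drawn, the step runs `C/[N:7]=[N+:1](\C)[N-:9]c1c(F)c(F)c(F)c(F)c1F.C[C:4]#[CH:6]>>C[N:7]1[N:1](C)[N:9](c2c(F)c(F)c(F)c(F)c2F)[CH:6]=[C:4]1C`. As drawn, from left to right, this step is a 1,3-dipolar cycloaddition of an azimine to an alkyne.

Notes to self, atom by atom. The azimine is a chain of three nitrogens: N7, N1 and N9. N7 carries a methyl group and is double-bonded to N1. N1 stands in the middle of the chain, carries a second methyl group and bears the formal plus charge. N9 bears the formal minus charge and carries a pentafluorophenyl ring, with one fluorine on every ring carbon except the carbon joined to N9. So each nitrogen of the chain has one substituent of its own, and the two ends of the chain differ: a methyl group on N7, the aryl ring on N9.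

The other partner is propyne. Its triple bond joins C4 and C6. C4 is the internal alkyne carbon and carries the methyl group. C6 is the terminal carbon and carries a single hydrogen. This partner has two different ends as well.

Now the bond changes between the two ends of the path. N7-C4 forms, joining the methyl-bearing end of the chain to the methyl-bearing alkyne carbon. N9-C6 forms, joining the aryl-bearing end of the chain to the hydrogen-bearing carbon. Those are the two new bonds, and no bond breaks as drawn. N7-N1 drops to a single bond. C4-C6 drops to a double bond.

The new ring of the product closes through N7, N1, N9, C6 and C4. Each ring nitrogen keeps its substituent: N7 and N1 their methyl groups, N9 the pentafluorophenyl ring. C4 keeps its methyl group and C6 its hydrogen, so N7 and C4 are now neighbours that both carry a methyl group. The product has no formal charges.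

At the saddle point the reacting atoms form a ring of five atoms. The questions for the path: how far have N7-C4 and N9-C6 come at that point, and where does this step stand among steps of its class?

Energies are electronic, at B3LYP-D3(BJ)/def2-SVP in the gas phase, counted from the complex of the two partners; how far a bond has come means the share made of its change in Wiberg bond order between the path's two ends. The barrier comes to 19.5 kcal/mol, the reaction energy to -45.3 kcal/mol. At the saddle point N7-C4 measures 2.08 Å (bond order 0.38) and N9-C6 measures 2.20 Å (bond order 0.32). At the saddle point the two forming bonds have come 34% of their way on the mean; its class, 158 steps computed alike, has a median of 30%, with eight of ten from 28% to 32%: this step lies over the upper end of that span. These steps split at their median reaction energy, -51.5 kcal/mol: the more downhill half has its saddle points at a median of 29%, the other half at 30%: within a point of each other: in this class the two halves do not part; this step is of the less downhill half. Its class beside two others computed alike, in the order of their median reaction energies; each gives that median and the median of how far the bonds have come at the saddle points: this step's class, 158 steps: -51.5 kcal/mol, 30%; a four-electron ring opening of a 2H-oxete, 209 steps: -27.6 kcal/mol, 48%; a Nazarov cyclisation, 34 steps: -2.8 kcal/mol, 45%. On a next step of this step's class allow for 2 points to either side of the class's median: eight of ten or more of its steps lie within that.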